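We begin with what sits on the reacting atoms in the step on our board: `[CH2:5]=[NH+:7][CH2-:3].c1cc(C[C:6]#[CH:1])co1>>c1cc(C[C:6]2=[CH:1][CH2:5][NH:7][CH2:3]2)co1`. On the left, C3 and C5 carry nothing but hydrogens. N7 between them bears one hydrogen and the formal positive charge, C3 bears the formal negative charge, and C5 is doubly bonded to N7. In the second molecule, C1 carries a hydrogen, and C6 carries a methylene group that leads to a furan ring. The furan ring looks the same on both sides of the arrow. Two bonds form, C5-C1 and C3-C6, and a five-membered ring closes. C1-C6 is drawn triple on the left and double on the right, and C5-N7 drops to a single bond.

As drawn, from left to right, this step is a 1,3-dipolar cycloaddition of an azomethine ylide to an alkyne.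

What should we make of this from the drawing alone? The forecaster reasoned that an ylide with no stabilizing substituents would have high frontier orbitals close to those of the alkyne, and it judged that such a dipole would be extremely reactive. It judged that the substituent on C6 would neither raise nor lower the barrier much. From these structures one would expect an easy climb from the separated molecules. For the overall energy, the forecaster reasoned that the weak third bond of the alkyne and the pi bond of the ylide would be traded for two strong carbon-carbon sigma bonds. It expected the zwitterionic character to be quenched, and it expected a strongly downhill reaction.

Now we want a number, and with it a convention: here the level is ωB97M-V/def2-TZVP//B3LYP-D3(BJ)/def2-SVP in the gas phase, energies are told in electronic energy and a barrier is measured from the separated molecules, save where something else is named.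

The calculation gives a barrier of 1.6 kcal/mol in electronic energy above the separated molecules at ωB97M-V/def2-TZVP//B3LYP-D3(BJ)/def2-SVP in the gas phase. The blind forecast of 7.0 kcal/mol for the barrier in electronic energy above the separated molecules at ωB97M-V/def2-TZVP//B3LYP-D3(BJ)/def2-SVP in the gas phase lies 5.4 kcal/mol over the calculated value. The same saddle point carries a barrier of 4.4 kcal/mol in electronic energy above the complex of the two partners at ωB97M-V/def2-TZVP//B3LYP-D3(BJ)/def2-SVP in the gas phase.

Let us go back to the separated molecules and walk through the kinds of energy, one at a time. With zero-point energy we arrive at a barrier of 3.1 kcal/mol in electronic energy with zero-point energy above the separated molecules at ωB97M-V/def2-TZVP//B3LYP-D3(BJ)/def2-SVP in the gas phase.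

The enthalpy of activation is the heat taken up at constant pressure in going from the reactants to the transition state, with vibrational and thermal energy included. Here we write down a barrier of 2.5 kcal/mol in enthalpy above the separated molecules at ωB97M-V/def2-TZVP//B3LYP-D3(BJ)/def2-SVP in the gas phase.

Next on the board comes a barrier of 14.4 kcal/mol in free energy (harmonic, 1 atm) above the separated molecules at ωB97M-V/def2-TZVP//B3LYP-D3(BJ)/def2-SVP in the gas phase. The treatment of the low modes brings us to a barrier of 15.0 kcal/mol in free energy (low modes after Grimme, 1 atm) above the separated molecules at ωB97M-V/def2-TZVP//B3LYP-D3(BJ)/def2-SVP in the gas phase. A change of standard state gives us a barrier of 12.5 kcal/mol in free energy (harmonic, 1 M) above the separated molecules at ωB97M-V/def2-TZVP//B3LYP-D3(BJ)/def2-SVP in the gas phase. Both changes in place, we reach a barrier of 13.1 kcal/mol in free energy (low modes after Grimme, 1 M) above the separated molecules at ωB97M-V/def2-TZVP//B3LYP-D3(BJ)/def2-SVP in the gas phase.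

That leaves the place where the step leads. The step ends with a reaction energy that comes to -88.4 kcal/mol in electronic energy between the separate, relaxed molecules of the two sides at ωB97M-V/def2-TZVP//B3LYP-D3(BJ)/def2-SVP in the gas phase. The blind forecast of -78.0 kcal/mol for the reaction energy in electronic energy between the separate, relaxed molecules of the two sides at ωB97M-V/def2-TZVP//B3LYP-D3(BJ)/def2-SVP in the gas phase lies 10.4 kcal/mol over the calculated value. The path has a reaction energy that comes to -85.3 kcal/mol in electronic energy between the minima at the two ends of the path at ωB97M-V/def2-TZVP//B3LYP-D3(BJ)/def2-SVP in the gas phase. The geometry level gives a reaction energy that comes to -80.3 kcal/mol in electronic energy between the minima at the two ends of the path at B3LYP-D3(BJ)/def2-SVP in the gas phase.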